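`C[CH:6]([C-:4]=[NH2+:1])[C:9](=O)O`

Look at what sits on the reacting atoms in the drawing. C6 carries a methyl group, a hydrogen and the carboxylic acid group, whose carbon is C9 with its doubly bonded oxygen and its hydroxyl group; the fourth neighbour of C6 is C4. Count the neighbours of C4 and you find two, C6 and N1. C4 bears a negative formal charge and no hydrogen, and its double bond runs to N1, which bears a positive formal charge and two hydrogens. Here is the step as drawn: `C[CH:6]([C-:4]=[NH2+:1])[C:9](=O)O>>C/[CH:6]=[C:4](/[C:9](=O)O)[NH2:1]`. What changes in this step is this: a carbon-carbon bond forms, a carbon-carbon bond breaks, a carbon-carbon single bond becomes a double bond and a carbon-nitrogen double bond becomes a single bond; the class of this step holds steps that start from one molecule, taken from a public data set and computed anew, that share one pattern of such changes with it. The class takes in which changing bonds share an atom and leaves out all else in a structure; in size the members go up to 9 non-hydrogen atoms.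

Which group changes its carbon? The carboxylic acid group does: C9-C6 breaks and C9-C4 forms. What happens between C4 and its other two neighbours? C4-C6 rises to a double bond, and C4-N1 drops to a single bond. And the product? You see a molecule drawn with no formal charges, in which C4 now bears an amino group and the carboxylic acid group, while C6 now bears the methyl group and a hydrogen at the other end of the new double bond. Where is the ring in all this? At the saddle point C9, C4 and C6 form a three-membered ring, and N1 lies outside it.

The two barriers are taken from the minimum at the reactant end of the path; one level serves throughout, B3LYP-D3(BJ)/def2-SVP in the gas phase, for geometries and harmonic frequencies too; in this class one molecule passes through the saddle point. To the electronic barrier is added the change in zero-point energy, the energy that a molecule's vibrations keep even at absolute zero. For this step the calculation gives 21.2 kcal/mol in electronic energy and 19.7 kcal/mol with zero-point energy: its correction is -1.5 kcal/mol. Among 114 steps of this class the correction runs from -2.2 kcal/mol to -1.3 kcal/mol in four cases of five, with -1.7 kcal/mol as its median; the step told here lies inside that range. An estimate for a further step of the class: its electronic barrier with 1.7 kcal/mol taken off, give or take 0.5 kcal/mol; at least four counted steps in five bear that out. Applied here the rule yields 19.5 kcal/mol, the calculation 19.7 kcal/mol; that leaves 0.2 kcal/mol, which is inside the margin.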